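What happens, bond by bond, in this step, and how high is the climb: `C[C:4](N)=[CH2:5].[H]/N=[CH:8]\NC>>[H]/N=[C:8](/NC)[CH2:5][CH:4](C)N`?

Let us take it slowly and begin with what is drawn. In `[CH2:5]=[C:4](C)N`, C4 carries an amino group and a methyl group, and it is double-bonded to the terminal methylene carbon C5. In `[H]/N=[CH:8]\NC`, C8 carries the hydrogen H8. C8 is also double-bonded to a nitrogen bearing a hydrogen and single-bonded to a nitrogen bearing a methyl group. Comparing the two sides of the reaction, C5-C8 forms, C4-H8 forms, C8-H8 breaks, and C4-C5 drops to a single bond. So H8 moves from C8 to C4, and the reacting atoms C4, C5, C8 and H8 make a ring of four atoms at the transition state.

Now for what one would expect from these structures alone. The forecaster reasoned that the amino group on C4 would push electron density onto C5 and that C8 would be the electrophilic end. It expected C5 to bond to C8 first. The forecaster reasoned that C4 would then become a good acceptor for H8. It expected H8 to leave C8 slightly before settling on C4. The forecaster judged that the transition state would be late, with the heavy atoms already close to their final distances. It expected two stages along the path: carbon-carbon bonding, then hydrogen migration. The forecaster argued that a four-centre shift breaking a strong carbon-hydrogen bond should set the height of the barrier.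

Now we can walk the path. The level is B3LYP-D3(BJ)/def2-SVP in the gas phase and the energies are given in electronic energy, unless something else is named; a barrier is counted from the complex of the two partners. By bond order is meant the Wiberg bond order in the IAO basis.

Look at C5-C8 and C8-H8 here: 24% into the stretch of the path in which the bonds change, the electronic energy at B3LYP-D3(BJ)/def2-SVP in the gas phase stands at 46.9 kcal/mol above the complex of the two partners; C4-H8 is 2.35 Å long (bond order 0.00), C5-C8 is 1.90 Å long (0.44), C8-H8 is 1.11 Å long (0.91).

Where does the transition state lie? The transition state lies at 72% of the stretch of the path in which the bonds change. Judged by bond order instead, the blind forecast that the transition state would be late does not hold: the three forming and breaking bonds have made 47% of their change in bond order at the transition state, on average: by that measure (under 40% early, over 60% late) it is central; where it lies on the way, in per cent of the stretch, is another measure.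

How high is that saddle point? With the larger basis, the calculation gives a barrier of 70.3 kcal/mol in electronic energy above the complex of the two partners at ωB97M-V/def2-TZVP//B3LYP-D3(BJ)/def2-SVP in the gas phase. Beside it stands a barrier of 66.1 kcal/mol in electronic energy above the complex of the two partners at B3LYP-D3(BJ)/def2-SVP in the gas phase. The blind forecast of 37.0 kcal/mol for the barrier in electronic energy above the complex of the two partners at B3LYP-D3(BJ)/def2-SVP in the gas phase lies 29.1 kcal/mol under the calculated value.

Do the bonds change together or one after the other? Along the path C5-C8 changes before C4-H8, and along the path C5-C8 changes before C8-H8. The blind forecast that C8-H8 would change before C4-H8 along the path does not hold: along the path C8-H8 and C4-H8 change together. For the shape of the path, the forecast that the path would run in two stages does not hold: the path runs in one stage.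

Now watch H8 between C8 and C4: 97% into the stretch of the path in which the bonds change, the electronic energy at B3LYP-D3(BJ)/def2-SVP in the gas phase stands at 31.6 kcal/mol above the complex of the two partners; C4-H8 is 1.17 Å long (bond order 0.83), C5-C8 is 1.55 Å long (0.95), C8-H8 is 1.83 Å long (0.06). At 97% of that stretch the path is not yet at its end: the energy there lies 49.9 kcal/mol above the minimum at the product end of the path. The calculation gives a -18.3 kcal/mol reaction energy in electronic energy between the minima at the two ends of the path at B3LYP-D3(BJ)/def2-SVP in the gas phase.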